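`C=CC[N:2]=[N+:9]=[N-:3].FC(F)(F)[C:5]#[CH:4]>>C=CC[n:2]1[n:9][n:3][cH:4][c:5]1C(F)(F)F`

`CC(C)(C)[N:2]=[N+:9]=[N-:3].FC(F)(F)[C:5]#[CH:4]>>CC(C)(C)[n:2]1[n:9][n:3][cH:4][c:5]1C(F)(F)F`

The two reactions shown share their class: either one, taken from left to right as drawn, is a 1,3-dipolar cycloaddition of an azide to an alkyne.

In the allyl member and the tert-butyl member alike, the alkyne is the same molecule: its terminal carbon C4 carries a hydrogen, and its inner carbon C5 carries a trifluoromethyl group. Each left-hand side holds two separate molecules, this alkyne and an organic azide whose nitrogen chain runs N2, N9, N3, with N2 as the substituted end. Each right-hand side holds one molecule, built around a five-membered ring of three nitrogen atoms and two carbon atoms. In both members that ring contains two bonds absent from the left-hand side: N2-C5 and N3-C4, each a new bond between an azide nitrogen and an alkyne carbon. The ring closes through N2, N9, N3, C4 and C5 in that order. The triple bond of the alkyne is gone on the right-hand side, and so are the two adjacent double bonds of the azide chain. The one group that is changed is the substituent on N2, an allyl group in the allyl member and a tert-butyl group in the tert-butyl member. On the left-hand side it sits on the azide end atom N2, and on the right-hand side on the ring atom N2: on each side it stands directly on an atom whose bonds change.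

The four numbers rest on the structures optimised in the gas phase; only the medium changes; the reaction energies stay electronic and at B3LYP-D3(BJ)/def2-SVP; a reaction energy is, for both members, the difference between the separate, relaxed molecules of the two sides, left-hand side subtracted from right-hand side; a difference of 1.0 kcal/mol or less is too close to call; above that, the lower reaction energy is the more negative or less positive one.

The allyl member has a reaction energy of -79.8 kcal/mol in the gas phase, the tert-butyl member one of -76.4 kcal/mol: a difference of 3.4 kcal/mol, and the allyl member lies lower.

In a conductor-like polarizable continuum model of toluene the allyl member shows a reaction energy of -80.1 kcal/mol, the tert-butyl member one of -76.4 kcal/mol; the two differ by 3.7 kcal/mol, with the allyl member the lower.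

The difference, the tert-butyl member's reaction energy less the allyl member's, is what a formal exchange would cost or give: the tert-butyl member's reaction forwards together with the allyl member's backwards.

Putting the conductor-like model of toluene in place of the gas phase shifts the allyl member's reaction energy by -0.3 kcal/mol and the tert-butyl member's by 0.0 kcal/mol: the difference goes from +3.4 kcal/mol to +3.7 kcal/mol, a change of 0.3 kcal/mol.

For 420 pairs from 327 reactions of the class, 0.2 kcal/mol is the median size of a difference's change, 0.6 kcal/mol that of a reaction energy's shift; in eight pairs out of ten the change is 0.6 kcal/mol or less; a lower member can be named in the gas phase in 264 pairs: in the conductor-like model of toluene the same member is lower in 237, the other in none, and the call is too close in 27; that count includes this pair.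

In the case of one more pair from this class, carry the difference in the gas phase over unchanged; eight times out of ten the difference in the conductor-like model of toluene lies within 0.6 kcal/mol of that; the lower member stays the lower in 237 of 264 pairs that can be ranked; for a single reaction energy the median shift is 0.6 kcal/mol, two times the difference's 0.2 kcal/mol or more; the accuracy of the continuum model is not what these counts test.

Carried over unchanged, this pair's difference would be off by 0.3 kcal/mol, within the 0.6 kcal/mol allowed; and the allyl member keeps the lower reaction energy from the gas phase to the conductor-like model of toluene.

How often such an estimate holds was counted on some computed cases of the class; for further cases it may hold less often.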